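`FC(F)(F)[C:5]#[N+:3][O-:2].C1C[C:4](=[O:9])C1`

Swap the hydrogen on C5 for a trifluoromethyl group: what does that one change do to the barrier, and what does it do to the transition state?

Start with the drawings. Here is the trifluoromethyl member: `FC(F)(F)[C:5]#[N+:3][O-:2].C1C[C:4](=[O:9])C1>>FC(F)(F)[C:5]1=[N:3][O:2][C:4]2(CCC2)[O:9]1`. And here is the hydrogen member: `[CH:5]#[N+:3][O-:2].C1C[C:4](=[O:9])C1>>C1C[C:4]2(C1)[O:2][N:3]=[CH:5][O:9]2`. What can you read off them? C5 is triply bonded to N3, and N3 carries O2, with a formal positive charge on N3 and a formal negative charge on O2. The partner is cyclobutanone, a four-membered ring in which O9 is double-bonded to C4. Two bonds form: C5-O9 and O2-C4. O9-C4 drops to a single bond, and C5-N3 drops to a double bond. The product holds a new five-membered ring of C5, N3, O2, C4 and O9, and that ring shares C4 with the four-membered ring.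

Where does the change sit? On C5 itself, an atom that gains a bond. Everything else in the two reactions is identical. That leaves you with four open questions. How high is the barrier in each member? How far has each new bond come at the transition state? What charge does C5 carry there? And where does the step end?

Take the energy. Barriers are counted from the separated molecules; unless something else is named they are given in electronic energy, in the gas phase, at ωB97M-V/def2-TZVP//B3LYP-D3(BJ)/def2-SVP. In the calculation, from the hydrogen member to the trifluoromethyl member the barrier in electronic energy above the separated molecules at ωB97M-V/def2-TZVP//B3LYP-D3(BJ)/def2-SVP in the gas phase goes down by 1.4 kcal/mol, from 16.4 kcal/mol to 15.0 kcal/mol.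

Now the transition states, one member beside the other. By bond order is meant the Wiberg bond order in the IAO basis, by charge the IAO charge, at B3LYP-D3(BJ)/def2-SVP. Where on the path do they stand? The transition state is early in both members. Begin with C5-O9, the new bond on the carbon that carries the group, and then go to O2-C4 at the other end of the forming ring. How do these two stand in the hydrogen member? At the transition state of the hydrogen member, C5-O9 and O2-C4 are about equally far along. And across the pair? Set the members side by side and you find that the two members are about the same in the share of its change in bond order that C5-O9 has made, the share of its change in bond order that O2-C4 has made, the charge on O2, the charge on O9 and the charge on C4, all at the transition state.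

What does differ, then? Look at C5 once more. The charge on C5 at the transition state of the trifluoromethyl member, 0.09 e, is more positive than that at the transition state of the hydrogen member, 0.01 e.

Now go to the far end of the path. Where does each member finish? The reaction energy in electronic energy between the separate, relaxed molecules of the two sides at ωB97M-V/def2-TZVP//B3LYP-D3(BJ)/def2-SVP in the gas phase for the hydrogen member, -37.4 kcal/mol, is higher than that for the trifluoromethyl member, -41.5 kcal/mol.

How far does the effect on the barrier hang on the method? Hold the pair of barriers you already have against the numbers from the geometry's own method, where the barrier in electronic energy above the separated molecules at B3LYP-D3(BJ)/def2-SVP in the gas phase for the trifluoromethyl member, 12.9 kcal/mol, is lower than that for the hydrogen member, 14.4 kcal/mol.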